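The bonds to be made and broken carry their atom labels in the reaction as drawn, `C[C:2](=O)[O:5]/[C:4](C)=[N:1]/CC#N>>C[C:2](=O)[N:1](CC#N)[C:4](C)=[O:5]`. The step drawn here, read from left to right, is a Mumm rearrangement. The new bond is N1-C2, and the bond that breaks is O5-C2. The reactant is a single open-chain molecule built around O5, an oxygen atom that links two carbon atoms. On one side O5 is bonded to C2, the carbonyl carbon of an acetyl group: C2 bears a methyl group and a doubly bonded oxygen atom, which carries no label and keeps its bond to C2 in the product. On the other side O5 is bonded to C4, which bears a second methyl group and is double-bonded to N1. N1 bears no hydrogen. Its other substituent is a cyanomethyl group, a methylene carbon joined to a cyano group, and no bond within that group changes. Neither structure contains a ring, and neither carries a formal charge. O5 and N1 are both bonded to C4 in the reactant, so the acetyl group passes between two atoms attached to the same carbon, and C2 is the atom that changes its partner. At C4, C4-O5 rises to a double bond and C4-N1 drops to a single bond. The product is an imide: N1 now bears two acetyl groups and the cyanomethyl group, and O5 is the carbonyl oxygen on C4. Geometries from B3LYP-D3(BJ)/def2-SVP; on them electronic energies in the gas phase, barriers from the reactant at its lowest located minimum. This step's barrier reads 23.1 kcal/mol at M06-2X/def2-TZVP and 20.2 kcal/mol at ωB97M-V/def2-TZVP, a move by -2.9 kcal/mol. Among the 96 steps of its class computed alike the median move is -2.5 kcal/mol; between -2.9 kcal/mol and -2.1 kcal/mol lie eight of ten: this step lies at the lower edge of that span. The barrier at M06-2X/def2-TZVP with the class's median added came within 0.4 kcal/mol of the barrier at ωB97M-V/def2-TZVP in eight of ten or more of these steps: allow for as much on a next step of the class. For this step the sum is 20.6 kcal/mol and the barrier at ωB97M-V/def2-TZVP 20.2 kcal/mol: 0.4 kcal/mol apart, within the allowance; taken as it is, the barrier at M06-2X/def2-TZVP misses that at ωB97M-V/def2-TZVP by 2.9 kcal/mol; this step is one of the 96 steps counted.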